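`c12C3(O[C@H]([CH2:7][c:1]2[c:8](-[c:2]2[c:4]4[cH:6]cccc4cc[cH:9]2)[s:5]c1)OC)CCN(Cc1ccccc1)CC3`

The part that moves is the single bond C8-C2, which ties a thiophene carbon to a naphthalene carbon in this spiro compound: `c12C3(O[C@H]([CH2:7][c:1]2[c:8](-[c:2]2[c:4]4[cH:6]cccc4cc[cH:9]2)[s:5]c1)OC)CCN(Cc1ccccc1)CC3`. No bond forms or breaks: this is a biaryl-type turn through the plane. The thiophene shares an edge with an oxygen ring that carries a methoxy group and a spiro piperidine, and the piperidine nitrogen bears a benzyl group. Next to the axis, C4 belongs to a fused ring, C9 bears a hydrogen, C1 belongs to a fused ring and S5 is bare. In the flat form C1 lines up with C9, and S5 with C4. Both energies and geometries were taken from OrbMol v2, a neural network potential.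

A forecaster studied the drawing and began with the flat passage named here, where a pair of contacts had to be endured at once. The methylene on C1 pressed against H9 on C9, much as an ortho alkyl group meets an ortho hydrogen, while sulfur S5 met the peri hydrogen H6 across C4. The forecaster judged the sulfur contact the softer of the pair, because the thiophene ring splays its substituents outward and its carbon-sulfur bonds are long, though sulfur is a large atom. The other flat form pushed the methylene into the peri hydrogen and looked much worse, so this passage seemed the easier route. The forecaster took the start to be strongly twisted, with the link between the rings too weak to pay for either contact, yet short of perpendicular, as the ring geometry eased the crowding and some overlap stayed worthwhile. For the barrier, the forecaster priced a plain thienyl-naphthalene first, then added a charge for the methylene against H9, partly relieved by in-plane bending of the bond and small puckering of the pyran ring. The spiro piperidine and benzyl groups lay far away and counted only as spectators.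

Now for what the calculation found, beginning with the shape. The twist about C8-C2 runs from about 65° at the start to 3° at the saddle and to about 80° at the end. The guess for the twist at the start, 62°, lay about 3° too narrow. At the transition state the torsion C1-C8-C2-C4 comes to 180°. Next come the atoms that meet along the way. Where C1 passes C9, the nearest approach is H7···H9 at 1.84 Å. On the edge where S5 faces C4, the closest contact at the saddle point is S5···H6 at 2.27 Å. The potential imitates ωB97M-V in def2-TZVPD. Around the axis itself, the geometry reads as follows. The angle C8-C2-C4 reads 125° at the transition state, against 120° at the start and 121° at the end. C8-C2 passes from 1.48 Å at the start to 1.49 Å in the transition state and to 1.48 Å at the end. With the shape in hand, here is the cost. Barriers count from the first minimum, in gas-phase electronic energy. This passage carries a 12.5 kcal/mol barrier. The path began from one initial conformer. On the barrier the forecaster offered 6.0 kcal/mol, which is 6.5 kcal/mol too low. End minus start is 0.6 kcal/mol, too little to call one the lower. Only this passage was computed, not the one that brings C1 past C4.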